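The forecaster could see the structures, the bonds that change, the level and the medium; it could see no number of the calculation. What lay in front of it was this reaction: `CC(C)(C)[CH2:6][CH2:1][O:3][C:5](C(F)(F)F)=[O:4]>>CC(C)(C)[CH:6]=[CH2:1].FC(F)(F)[C:5](=[O:3])[OH:4]`. As drawn, from left to right, this step is an ester pyrolysis (syn elimination of an acid from a carboxylic or carbonic ester).

What can be read off the drawing without any calculation? C1 carries O3, O3 is joined to C5, and C5 carries the trifluoromethyl group and the doubly bonded O4. C6 carries the tert-butyl group and H6, and it is bonded to C1. H6-O4 forms; H6-C6 and C1-O3 break. C6-C1 rises to a double bond, O3-C5 gains double-bond character and C5-O4 drops to a single bond. The six atoms H6, C6, C1, O3, C5 and O4 make up the ring of the transition state. The drawing stops there. What has to be known beyond it is how long the changing bonds are at the saddle point, how high that point stands, and where the transition state lies between the two ends of the path.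

The forecaster reasoned that the trifluoromethyl group would make O4 a weaker base for taking H6. It argued that the same group would make the trifluoroacetate an excellent leaving group, and that C1-O3 would break readily. It expected that leaving-group ability to pull the barrier down. The forecaster judged that the primary C1 would bear positive charge poorly, and that this would limit the stretch of C1-O3. It guessed a length for C1-O3 and a length for H6-O4 at the saddle point. The forecaster concluded that the transition state would be central.

Each of those expectations now has to meet a number. How far has the breaking carbon-oxygen bond gone at the saddle point? The calculation starts from C1-O3 measuring 1.45 Å at the reactant end of the path and arrives at C1-O3 measuring 2.10 Å at the transition state. The forecast of 2.02 Å for C1-O3 is 0.08 Å shorter than the calculated value and counts as a hit.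

What of the bond that the hydrogen is heading for? The acid at the far end has H6-O4 measuring 0.99 Å at the product end of the path. The optimised saddle point has H6-O4 measuring 1.37 Å at the transition state. For this contact, the forecast of 1.30 Å for H6-O4 is 0.07 Å shorter than the calculated value and counts as a hit.

The hydrogen's bond to carbon deserves the same check, with H6-C6 measuring 1.10 Å at the reactant end of the path and then H6-C6 measuring 1.27 Å at the transition state. And how do the atoms line up across C6-C1? The saddle point has an angle H6-C6-C1-O3 of 2° at the transition state.

How high does that saddle point stand? A figure needs a footing, and here the level is ωB97M-V/def2-TZVP//B3LYP-D3(BJ)/def2-SVP in the gas phase and the energies are given in electronic energy, unless something else is named; a barrier is counted from the minimum at the reactant end of the path. The height is worth asking of several methods. The barrier in electronic energy above the minimum at the reactant end of the path in the gas phase, always with the saddle point and the minima on both sides as optimised at B3LYP-D3(BJ)/def2-SVP, comes to 45.5 kcal/mol at B3LYP-D3(BJ)/def2-SVP, 48.7 kcal/mol at B3LYP/6-31G(d), 47.1 kcal/mol at PBE0-D3(BJ)/def2-TZVP, 50.7 kcal/mol at ωB97X-D/def2-SVP and 49.5 kcal/mol at ωB97M-V/def2-TZVP. The blind forecast of 42.0 kcal/mol for the barrier in electronic energy above the minimum at the reactant end of the path at ωB97M-V/def2-TZVP//B3LYP-D3(BJ)/def2-SVP in the gas phase lies 7.5 kcal/mol under the calculated value.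

The far end of the path needs its own figure, and the products come with a reaction energy in electronic energy between the minima at the two ends of the path at ωB97M-V/def2-TZVP//B3LYP-D3(BJ)/def2-SVP in the gas phase that comes to 11.7 kcal/mol.

That leaves the look of the transition state. How far has each bond come? Bond orders can answer this, and by bond order is meant the Wiberg bond order in the IAO basis, by charge the IAO charge, at B3LYP-D3(BJ)/def2-SVP. For the three bonds that form or break, the saddle point carries a C1-O3 bond order of 0.30 at the transition state, an H6-C6 bond order of 0.50 and an H6-O4 bond order of 0.31. Inside the ring, the remaining three bonds stand at a C6-C1 bond order of 1.38, an O3-C5 bond order of 1.51 and a C5-O4 bond order of 1.44.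

Where does the charge sit on the atoms that trade partners? O3 begins with a charge of -0.32 e on O3 at the reactant end of the path and then has a charge of -0.46 e on O3 at the transition state. The migrating atom begins with a charge of 0.13 e on H6 at the reactant end of the path and then has a charge of 0.27 e on H6 at the transition state.

Bond orders alone give no scale, so each has to be set against its own start and finish. C1-O3 has covered 66% of the way to its product bond order. H6-C6 has covered 48% of the way to its product bond order, and H6-O4 has covered 40% of the way to its product bond order. At the transition state, C1-O3 is further along than H6-O4, and C1-O3 is further along than H6-C6 at the transition state. Is there any break in the path? Along the path the bonds change in one stage. On average the three forming and breaking bonds stand at 52% of their change in bond order at the transition state. The blind forecast that the transition state would be central holds: this is a central transition state.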